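A: On seeing the open chain `[H]/[N:9]=[NH+]\[C:6](N)=[N:7]/[CH2-:1]`, the forecaster thought of a ring closure that would pair two opposite formal charges.

B: Where are those charges drawn?

A: The methylene end C1 carries the formal negative charge and is bonded to N7. N7 is bonded to C6, which also bears the amino group. C6 is bonded to the positively charged nitrogen, and that nitrogen is bonded to N9. C1-N9 forms, so a five-membered ring closes, and the product `NC1=NCNN1` is drawn with no formal charges.

B: How did the reasoning go from there to a barrier?

A: The forecaster reasoned that turning a charge-separated chain into a neutral ring should release a great deal of energy. It reasoned that the carbanion end would be a soft nucleophile and that N9 would be made electrophilic by its charged neighbour, but this polarity is probably mistaken: in another resonance form the chain is an azomethine imine, with N9 as the nucleophilic end and C1 as an imine carbon. The forecaster assumed that the two ends would already lie close enough for closure to cost little. The remaining cost was expected to come from lost conjugation as C1 pyramidalizes and the ends rotate. The forecaster argued that the gas phase would penalise charge separation and that this should pull the barrier down further.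

B: And the look of the saddle point?

A: The forecaster inferred that a strongly energy-releasing step should have an early transition state, with the new bond only slightly developed. It pictured C1 and N9 still separated beyond the final single bond.

B: Then to the geometry. How far apart are the two ends?

A: The optimised saddle point has C1-N9 at 2.62 Å at the transition state, and the closed ring has C1-N9 at 1.48 Å at the product end of the path. On that distance, the blind forecast of 2.15 Å for C1-N9 at the transition state was 0.47 Å too short.

B: What do the bond orders say? State the convention.

A: Here the charges are IAO charges and the bond orders are of Wiberg's kind, in the IAO basis, at B3LYP-D3(BJ)/def2-SVP. The saddle point shows C1-N9 with a bond order of 0.34 at the transition state, beside C1-N7 with a bond order of 1.58 and C6-N7 with a bond order of 1.37. In terms of progress, C1-N9 has made 17% of its change in bond order, and along the path the bonds change in one stage.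

B: Do the charges on the two ends move?

A: The calculation finds C1 with a charge of -0.16 e at the reactant end of the path and N9 with a charge of -0.50 e. At the top of the path come C1 with a charge of -0.15 e at the transition state and N9 with a charge of -0.51 e.

B: Where on the path does that place the saddle point?

A: The blind forecast that the transition state would be early holds: the saddle point is early.

B: Now the energies. By which convention?

A: For the energies, what follows is electronic energy at ωB97M-V/def2-TZVP on geometries from B3LYP-D3(BJ)/def2-SVP in the gas phase wherever nothing else is named, with each barrier counted from the minimum at the reactant end of the path. The closure comes with a -54.8 kcal/mol reaction energy in electronic energy between the minima at the two ends of the path at ωB97M-V/def2-TZVP//B3LYP-D3(BJ)/def2-SVP in the gas phase.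

B: How high is the climb?

A: The computed path has a barrier of 0.1 kcal/mol in electronic energy above the minimum at the reactant end of the path at ωB97M-V/def2-TZVP//B3LYP-D3(BJ)/def2-SVP in the gas phase. The blind forecast of 7.0 kcal/mol for the barrier in electronic energy above the minimum at the reactant end of the path at ωB97M-V/def2-TZVP//B3LYP-D3(BJ)/def2-SVP in the gas phase was 6.9 kcal/mol too high.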